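The reaction under study is `C[C@@H](C1CC1)[CH:8]=[O+:3][BH-:5](C)C>>C[C@@H](C1CC1)[CH2:8][O:3][B:5](C)C`. On the left, C8 carries one hydrogen and is double-bonded to O3, which bears a formal positive charge. The carbon next to C8 holds a methyl group and a cyclopropyl group, and neither of these changes in the drawing. O3 is also bonded to B5, which bears a formal negative charge, two methyl groups and H5. On the right, both formal charges are gone, and B5 keeps only its two methyl groups and O3. H5-C8 forms, B5-H5 breaks, and C8-O3 drops to a single bond. As drawn, from left to right, this step is a hydride shift from boron to carbon in the Lewis adduct of a borane and a carbonyl compound.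

How high is the barrier of this step? And how far does that number move when one and the same saddle point is evaluated at other levels? Barriers are counted from the reactant at its lowest located minimum; unless something else is named they are given in electronic energy, in the gas phase, at ωB97M-V/def2-TZVP//B3LYP-D3(BJ)/def2-SVP. For this step, the calculation arrives at a barrier in electronic energy above the reactant at its lowest located minimum at ωB97M-V/def2-TZVP//B3LYP-D3(BJ)/def2-SVP in the gas phase that comes to 10.9 kcal/mol.

That figure belongs to one choice of level, and the structures themselves can be kept while the energy is evaluated anew. Across the levels at hand, the barrier in electronic energy above the reactant at its lowest located minimum in the gas phase, always with the saddle point and the minima on both sides as optimised at B3LYP-D3(BJ)/def2-SVP, comes to 11.7 kcal/mol at B3LYP-D3(BJ)/def2-SVP, 12.8 kcal/mol at B3LYP/6-31G(d), 11.0 kcal/mol at ωB97X-D/6-311+G(d,p) and 10.9 kcal/mol at ωB97M-V/def2-TZVP. What does each change amount to, measured from the level that supplied the geometries? Set against B3LYP-D3(BJ)/def2-SVP, B3LYP/6-31G(d)//B3LYP-D3(BJ)/def2-SVP raises the barrier, counted from the reactant at its lowest located minimum, by 1.1 kcal/mol, both in electronic energy in the gas phase. In the second comparison, set against B3LYP-D3(BJ)/def2-SVP, ωB97X-D/6-311+G(d,p)//B3LYP-D3(BJ)/def2-SVP moves the barrier, counted from the reactant at its lowest located minimum, by 0.7 kcal/mol, which counts as about the same, both in electronic energy in the gas phase.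

Where, then, does the step lead once H5 has reached C8? The path ends with a -45.6 kcal/mol reaction energy in electronic energy between the minima at the two ends of the path at B3LYP-D3(BJ)/def2-SVP in the gas phase. The step also shows a -45.5 kcal/mol reaction energy in electronic energy between the minima at the two ends of the path at ωB97M-V/def2-TZVP//B3LYP-D3(BJ)/def2-SVP in the gas phase.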